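`C#[C:6][c:1]1cn[nH:8][cH:2]1`

Student: How much does the barrier of this ethynyl shift move when the level of theory is changed?

Tutor: Start with the ring of atoms in which the bonds change. At the saddle point the reacting atoms C1, C2 and C6 form a ring of three atoms. To see what it does, read the labelled reaction, `C#[C:6][c:1]1cn[nH:8][cH:2]1>>C#[C:6][C@@H:2]1[C+:1]=C[N-][NH:8]1`. In the reactant `C#[C:6][c:1]1cn[nH:8][cH:2]1` the ethynyl carbon C6 is attached to the ring carbon C1, and the neighbour C2 carries a hydrogen and is bonded to N8, the nitrogen that bears a hydrogen. In the product `C#[C:6][C@@H:2]1[C+:1]=C[N-][NH:8]1` the ethynyl group stands on C2. So C6-C1 breaks and C6-C2 forms, and the group has moved from one ring carbon to the next. As drawn, C1 in the product carries a formal positive charge and the nitrogen beside N8 a formal negative charge, while C2 now has four single bonds.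

Two things are open. How high is the climb to that three-membered arrangement? And how does the answer depend on the level that supplies the energy? The saddle point and the minima on both sides were optimised once only, and every other level is a single point on those structures.

A convention comes before any energy: unless something else is named, an energy here is an electronic energy at B3LYP-D3(BJ)/def2-SVP in the gas phase, and a barrier is counted from the minimum at the reactant end of the path.

On its own geometries the calculation gives a barrier of 96.6 kcal/mol in electronic energy above the minimum at the reactant end of the path at B3LYP-D3(BJ)/def2-SVP in the gas phase. The product end of the path lies at a reaction energy of 87.0 kcal/mol in electronic energy between the minima at the two ends of the path at B3LYP-D3(BJ)/def2-SVP in the gas phase.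

Now the other levels, one functional after another. Take away the dispersion term and keep the basis set: the calculation then gives a barrier of 97.0 kcal/mol in electronic energy above the minimum at the reactant end of the path at B3LYP/def2-SVP//B3LYP-D3(BJ)/def2-SVP in the gas phase. Against the geometry's own level, going from B3LYP-D3(BJ)/def2-SVP to B3LYP/def2-SVP//B3LYP-D3(BJ)/def2-SVP, in electronic energy in the gas phase, moves the barrier, counted from the minimum at the reactant end of the path, by 0.5 kcal/mol, which counts as about the same.

The next functional comes with the other basis set, and it gives a barrier of 95.8 kcal/mol in electronic energy above the minimum at the reactant end of the path at M06-2X/def2-TZVP//B3LYP-D3(BJ)/def2-SVP in the gas phase. Here going from B3LYP-D3(BJ)/def2-SVP to M06-2X/def2-TZVP//B3LYP-D3(BJ)/def2-SVP, in electronic energy in the gas phase, moves the barrier, counted from the minimum at the reactant end of the path, by 0.8 kcal/mol, which counts as about the same.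

The third functional uses that same basis set, and the calculation gives a barrier of 94.1 kcal/mol in electronic energy above the minimum at the reactant end of the path at ωB97M-V/def2-TZVP//B3LYP-D3(BJ)/def2-SVP in the gas phase. For this one, going from B3LYP-D3(BJ)/def2-SVP to ωB97M-V/def2-TZVP//B3LYP-D3(BJ)/def2-SVP, in electronic energy in the gas phase, lowers the barrier, counted from the minimum at the reactant end of the path, by 2.5 kcal/mol.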